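`COC[C:1]([C-:7](C(F)(F)F)[N+:6](C)=[CH2:9])=[O:8]>>COC[C:1]1=[C:7](C(F)(F)F)[N:6](C)[CH2:9][O:8]1`

`CCC[C:1]([C-:7](C(F)(F)F)[N+:6](C)=[CH2:9])=[O:8]>>CCC[C:1]1=[C:7](C(F)(F)F)[N:6](C)[CH2:9][O:8]1`

The two reactions shown share their class: either one, taken from left to right as drawn, is a ring closure of an acyl azomethine ylide to a 4-oxazoline.

Both reactions share one reacting core: the labelled atoms and every change among them are identical in the methoxymethyl member and the propyl member. On the left-hand side of each stands an open-chain acyl azomethine ylide. Its carbonyl carbon C1 is double-bonded to O8 and singly bonded to C7. C7 carries the formal negative charge and a trifluoromethyl group. N6 carries the formal positive charge, a methyl group and a double bond to the methylene carbon C9. The right-hand side of each holds a five-membered ring with no formal charges. Its ring atoms are C1, C7, N6, C9 and O8. C9-O8 is the new bond, and it closes the ring. C7-C1 rises to a double bond, while N6-C9 and C1-O8 each drop to a single bond. No connection between atoms is gone. The one group that differs is the chain on C1: methoxymethyl in the methoxymethyl member, propyl in the propyl member. On both sides this chain sits directly on C1, an atom whose bonds change. The ether oxygen of the methoxymethyl group stands further off, separated from C1 by one methylene carbon.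

A difference of 1.0 kcal/mol or less is too close to call; above that, the lower reaction energy is the more negative or less positive one; in the solvent model no structure is relaxed again: reactants and products stand as optimised in the gas phase; both reaction energies are defined alike: the difference between the reactant and the product, each at its lowest located minimum, with the left-hand side subtracted; neither the kind of energy nor the level changes: each number is an electronic reaction energy at B3LYP-D3(BJ)/def2-SVP.

The reaction energies in the gas phase are -9.4 kcal/mol (the methoxymethyl member) and -11.6 kcal/mol (the propyl member); the two differ by 2.2 kcal/mol, with the propyl member the lower.

The methoxymethyl member's reaction energy in a conductor-like polarizable continuum model of acetonitrile amounts to -5.5 kcal/mol, the propyl member's to -7.6 kcal/mol, so that the propyl member lies 2.1 kcal/mol lower.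

The difference, the propyl member's reaction energy less the methoxymethyl member's, is itself a reaction energy: that of a formal exchange, the propyl member's reaction run forwards and the methoxymethyl member's run backwards.

The step from the gas phase to the conductor-like model of acetonitrile changes the reaction energy of the methoxymethyl member by +3.9 kcal/mol and that of the propyl member by +4.0 kcal/mol; that takes the difference from -2.2 kcal/mol to -2.1 kcal/mol: a change of 0.1 kcal/mol.

Within the class (30 counted pairs from 33 reactions), by size, reaction energies shift by 4.0 kcal/mol in the median and differences change by 0.6 kcal/mol; eight in ten differences change by no more than 0.7 kcal/mol; ranking is possible in the gas phase for 23 pairs: in the conductor-like model of acetonitrile the ranking comes out the same in 21, opposite in none, too close to call in 2; the pairs counted for the class include this pair.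

Looking ahead to the next pair of this class, take the difference as it stands in the gas phase and use that value in the conductor-like model of acetonitrile: eight pairs out of ten stay within 0.7 kcal/mol; of the 23 ranked pairs the ranking survives in 21; single reaction energies are shifted at least twice as much, 4.0 kcal/mol against 0.6 kcal/mol in the median; whether the continuum model is right in itself, these counts do not say.

In this pair the difference changes by 0.1 kcal/mol, within the rule's 0.7 kcal/mol; in the gas phase as in the conductor-like model of acetonitrile, the lower reaction energy belongs to the propyl member.

How often such an estimate holds was counted on some computed cases of the class; for further cases it may hold less often.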